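Groups at the reacting atoms, as drawn in `O=C(c1ccc([C:3]#[N+:7][S-:9])cc1)C(F)(F)F.[CH:2]#[CH:6]>>O=C(c1ccc(-[c:3]2[n:7][s:9][cH:6][cH:2]2)cc1)C(F)(F)F`: C3 carries a benzene ring, and that ring bears a trifluoroacetyl group para to C3, while C2 and C6 carry one hydrogen each. The step drawn here, read from left to right, is a 1,3-dipolar cycloaddition of a nitrile sulfide to an alkyne.

Notes on the left-hand side. The dipole partner is `O=C(c1ccc([C:3]#[N+:7][S-:9])cc1)C(F)(F)F`. Its reacting unit is a three-atom chain: C3 is triple-bonded to N7, and N7 is bonded to S9. N7 has a formal plus charge and S9 a formal minus charge. N7 and S9 carry no other substituent. The trifluoroacetyl group is a ketone: its carbonyl carbon is bonded to the benzene ring and to a trifluoromethyl group.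

The other partner, `[CH:2]#[CH:6]`, is the bare two-carbon alkyne, with C2 triple-bonded to C6. Its two carbons differ only by their labels.

Two bonds form: C3-C2 joins the carbon end of the chain to the alkyne, and S9-C6 joins the sulfur end to the other alkyne carbon. No bond is drawn as breaking. C3-N7 and C2-C6 are triple bonds on the left and ring bonds on the right.

The product is `O=C(c1ccc(-[c:3]2[cH:2][cH:6][s:9][n:7]2)cc1)C(F)(F)F`, with a five-membered ring made of C3, N7, S9, C6 and C2. Its drawing has no formal charges.

The level is B3LYP-D3(BJ)/def2-SVP throughout, and the kind of energy is electronic; nothing was optimised in a solvent model: the gas-phase geometries are kept, and the energy in such a model is computed on them as they are; the zero of every barrier is the separated molecules. This step's barrier is 6.2 kcal/mol in the gas phase and 8.5 kcal/mol in a conductor-like polarizable continuum model of acetonitrile, a shift of +2.3 kcal/mol with the change of medium. In the class as counted, 413 steps, the shift of the barrier has +2.5 kcal/mol as its median and +1.9 kcal/mol to +3.8 kcal/mol as the span of eight in ten; this step belongs to those counted and lies within that span. With a further step of the class in view, the barrier in the gas phase plus 2.5 kcal/mol serves as the estimate of the one in the conductor-like model of acetonitrile; that estimate has a margin of 1.3 kcal/mol, the farthest that the span runs from its median; the margin tells how well the one medium's barrier can stand in for the other's, nothing on the continuum model's accuracy; the margin of this class is larger than half of its median shift (1.3 kcal/mol against 2.5 kcal/mol): in eight of ten counted steps the barrier shifts the same way, by +1.9 kcal/mol at one end and +3.8 kcal/mol at the other. Taking this step as the case, 6.2 kcal/mol plus 2.5 kcal/mol is 8.7 kcal/mol; in the conductor-like model of acetonitrile the calculation finds 8.5 kcal/mol, a distance of 0.2 kcal/mol, inside the margin; had nothing been added, 2.3 kcal/mol would lie between the two.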